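`O=C1C=C[C@H](OCC(F)(F)F)N1c1cc[c:4]([Br:1])cc1.[Cu:3]<-1([N:2]2CCCC2=O)<-[n]2ccccc2-c2cccc[n]21`

On both sides of the step Cu3 keeps its chelating bipyridine and the ring nitrogen N2 of the five-membered lactam, and the aryl ring keeps its own five-membered lactam with the trifluoroethoxy group on the stereocentre. The lactam on N2 is saturated, while the one on the aryl ring carries an alkene, and only this second ring bears the trifluoroethoxy group. The step reads:

`O=C1C=C[C@H](OCC(F)(F)F)N1c1cc[c:4]([Br:1])cc1.[Cu:3]<-1([N:2]2CCCC2=O)<-[n]2ccccc2-c2cccc[n]21>>[Cu:3]<-1([N:2]2C(=O)CCC2)(<-[n]2ccccc2-c2[n]1cccc2)([c:4]1ccc(N2[C@H](C=CC2=O)OCC(F)(F)F)cc1)[Br:1]`

At the start Cu3 holds bipyridine and a deprotonated pyrrolidinone. At the start the two molecules form a single complex, and the aryl halide is not yet bound to Cu3 at the start, and its approach is part of the climb. By the drawing, Cu3-C4 and Cu3-Br1 form, and C4-Br1 breaks. The step is the cleavage of an aryl-halogen bond at a neutral copper complex, an oxidative addition. The complex was taken as a singlet throughout. A neural network potential named OrbMol v2 yielded the energies and structures. On the aryl ring, C4 carries Br1 at the position para to the lactam nitrogen.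

The forecaster saw the drawing, the kind of step, the method and a note on the starting form, but no number. The forecaster took the metal as a filled-shell copper centre and judged that the anionic amidate, a strong donor, made it electron-rich enough to push density into the antibonding orbital of C4-Br1, with the bipyridine able to accept some charge. It still expected a substantial barrier, above those of palladium or nickel, reasoning that copper resists giving up further electrons. It regarded the aryl bromide as of ordinary reactivity, the mild donation of the para lactam nitrogen being offset by the carbonyl and the trifluoroethoxy group. The dispersion and electrostatic contact of the aryl halide lying beside the complex had to be given up on the way up, and it added this to the barrier. It pictured the product as a crowded five-coordinate copper species whose new bonds only partly repaid the carbon-bromine bond, with nothing in the gas phase to stabilise its polarity, and placed it uphill. From an uphill step it reasoned to a fairly late, three-centred saddle point, with Cu3-C4 already near its final length and C4-Br1 well stretched.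

The calculation takes up the same step, energies first and geometry after. OrbMol v2 aims to copy ωB97M-V/def2-TZVPD, and a small network trained at this level on like steps corrected the electronic energies. Zero-point energy is left out of the electronic energies. Barriers count from the first minimum, in gas-phase electronic energy. The step carries a barrier that comes to 26.5 kcal/mol. One arrangement and conformer of the partners was followed, and a lower one may exist. The guess for the barrier, 27.0 kcal/mol, ended up 0.5 kcal/mol too high. The end of the step tells another story. Counted from the start, the final form is 23.6 kcal/mol higher, which leaves 2.9 kcal/mol for the reverse step. The guess for end minus start, 9.0 kcal/mol, ended up 14.6 kcal/mol too low. One barrier of the step, forward or back, is near the method's error.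

The geometry begins with the bond that breaks. At the saddle point C4-Br1 reads 2.30 Å; it is 1.90 Å at the start and 2.86 Å at the end. On C4-Br1 in the transition structure the forecaster gave 2.25 Å, which is 0.05 Å too short. The new bond to the aryl carbon comes next. At the transition state Cu3-C4 is 2.00 Å, at the end 1.90 Å. For Cu3-C4 at the transition state the forecast came to 1.98 Å, 0.02 Å too short. Bromine on the metal follows. At the saddle point Cu3-Br1 is 2.33 Å, at the end 2.30 Å. The angles around Cu3 and the bond to the lactam nitrogen finish the account. The angle C4-Cu3-Br1 is 63° at the saddle and 85° at the end, and the angle N2-Cu3-C4 is 99° in the transition state and 89° at the end. Cu3-N2 moves from 1.98 Å at the transition state to 1.91 Å at the end. One nitrogen of the chelating ligand is held only loosely by copper once this step has ended.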